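Exam question: in the step below, which bonds change, how long are they at the transition state, and what is the barrier?

The reaction as drawn is `c1(C(=O)OCc2[c:8]c(OC[CH:9]=[CH2:7])ccc2O)ccccc1>>c1ccccc1C(OCc1[c:8]2[C@H:9](COc2ccc1O)[CH2:7])=O`. C8 is a ring carbon drawn with no hydrogen and with an open valence. One of its ring neighbours carries the benzoyloxymethyl ester side chain, and the other carries the oxygen of the allyl ether. The ring also has a hydroxyl group, on the carbon next to the one with the ester side chain. C9 is the inner alkene carbon of the allyl group, joined to its oxygen-bearing methylene, and C7 is the terminal methylene.

In kind, the step is an attack of an aryl radical on an allyl group that closes a five-membered ring.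

One bond forms, C9-C8, and C7-C9 turns into a single bond. In the product the open valence stands on C7.

How far apart are C9 and C8 at the transition state, and how long is C7-C9 there? The calculation yields a C9-C8 distance of 2.33 Å in the transition structure and C7-C9 measuring 1.34 Å at the transition state. Beside these stand C7-C9 measuring 1.32 Å at the start of the path, C7-C9 measuring 1.48 Å at the product end and C9-C8 measuring 1.53 Å at the path's end.

What is the barrier, and where does the step finish? For the energies, the measure is gas-phase electronic energy, from the minimum on the reactant side. The origin of both energies and geometries is a neural network potential, OrbMol v2. The ring closure has a barrier that comes to 2.5 kcal/mol. It comes with a -33.5 kcal/mol reaction energy from the first minimum to the last. A single initial conformer stands behind the barrier. The potential imitates ωB97M-V in def2-TZVPD.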